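Let us look at what sits around the reacting atoms, with the step as drawn on the board: `Fc1ccc(/[C:2]([CH3:1])=[CH:8]/[CH:6]=[O:9])cc1>>Fc1ccc([C:2](=[CH2:1])/[CH:8]=[CH:6]\[OH:9])cc1`. C1 is a methyl carbon on C2, and C2 also carries the fluorophenyl ring. C2 is double-bonded to C8, C8 is bonded to C6, and C6 carries the carbonyl oxygen O9. H1 starts on C1 and ends on O9, so H1-O9 forms and H1-C1 breaks. Along the chain, C1-C2 rises to a double bond, C2-C8 drops to a single bond, C8-C6 rises to a double bond and C6-O9 drops to a single bond.

The step drawn here, read from left to right, is a [1,5] sigmatropic shift of hydrogen from a methyl group, cis to the carbonyl group, to the oxygen of an enone or enal, giving a dienol.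

We locate the saddle point and the minima on both sides at B3LYP-D3(BJ)/def2-SVP in the gas phase, and every other level we take up is a single point on those geometries. How high is the barrier for carrying H1 across to O9? What does the reaction energy come to? And how far do these numbers differ from level to level?

Energies are given in electronic energy at B3LYP-D3(BJ)/def2-SVP in the gas phase and a barrier is counted from the reactant at its lowest located minimum, unless something else is named. For the transfer of H1, the calculation gives a 26.1 kcal/mol barrier in electronic energy above the reactant at its lowest located minimum at B3LYP-D3(BJ)/def2-SVP in the gas phase. For the step as a whole, we write down a reaction energy of 9.2 kcal/mol in electronic energy between the reactant and the product, each at its lowest located minimum at B3LYP-D3(BJ)/def2-SVP in the gas phase.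

Now we keep the name of the method and change the basis set: what do we get? The new entry on the board is a 26.8 kcal/mol barrier in electronic energy above the reactant at its lowest located minimum at B3LYP-D3(BJ)/def2-TZVP//B3LYP-D3(BJ)/def2-SVP in the gas phase. Put against our starting value, in electronic energy in the gas phase, the change from B3LYP-D3(BJ)/def2-SVP to B3LYP-D3(BJ)/def2-TZVP//B3LYP-D3(BJ)/def2-SVP moves the barrier, counted from the reactant at its lowest located minimum, by 0.7 kcal/mol: the two values count as about the same. Beside it we write a reaction energy of 8.2 kcal/mol in electronic energy between the reactant and the product, each at its lowest located minimum at B3LYP-D3(BJ)/def2-TZVP//B3LYP-D3(BJ)/def2-SVP in the gas phase.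

Next we take B3LYP/6-31G(d), which brings a 29.8 kcal/mol barrier in electronic energy above the reactant at its lowest located minimum at B3LYP/6-31G(d)//B3LYP-D3(BJ)/def2-SVP in the gas phase. As a shift, in electronic energy in the gas phase, the change from B3LYP-D3(BJ)/def2-SVP to B3LYP/6-31G(d)//B3LYP-D3(BJ)/def2-SVP raises the barrier, counted from the reactant at its lowest located minimum, by 3.7 kcal/mol. The two ends of the step then stand at a reaction energy of 14.7 kcal/mol in electronic energy between the reactant and the product, each at its lowest located minimum at B3LYP/6-31G(d)//B3LYP-D3(BJ)/def2-SVP in the gas phase.

Then we try another method, with two basis sets in turn. The first entry is a 30.3 kcal/mol barrier in electronic energy above the reactant at its lowest located minimum at M06-2X/6-31G(d)//B3LYP-D3(BJ)/def2-SVP in the gas phase. Against our starting value, in electronic energy in the gas phase, the change from B3LYP-D3(BJ)/def2-SVP to M06-2X/6-31G(d)//B3LYP-D3(BJ)/def2-SVP raises the barrier, counted from the reactant at its lowest located minimum, by 4.2 kcal/mol. Its companion on the board is a reaction energy of 11.1 kcal/mol in electronic energy between the reactant and the product, each at its lowest located minimum at M06-2X/6-31G(d)//B3LYP-D3(BJ)/def2-SVP in the gas phase.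

The second basis set brings a 27.6 kcal/mol barrier in electronic energy above the reactant at its lowest located minimum at M06-2X/6-311+G(d,p)//B3LYP-D3(BJ)/def2-SVP in the gas phase. Here, in electronic energy in the gas phase, the change from B3LYP-D3(BJ)/def2-SVP to M06-2X/6-311+G(d,p)//B3LYP-D3(BJ)/def2-SVP raises the barrier, counted from the reactant at its lowest located minimum, by 1.5 kcal/mol. For the whole step we note a reaction energy of 5.8 kcal/mol in electronic energy between the reactant and the product, each at its lowest located minimum at M06-2X/6-311+G(d,p)//B3LYP-D3(BJ)/def2-SVP in the gas phase.

One level remains on our list, ωB97X-D/def2-TZVP. Its entry for the transfer of H1 is a 28.2 kcal/mol barrier in electronic energy above the reactant at its lowest located minimum at ωB97X-D/def2-TZVP//B3LYP-D3(BJ)/def2-SVP in the gas phase. For the step as a whole, we write a reaction energy of 8.4 kcal/mol in electronic energy between the reactant and the product, each at its lowest located minimum at ωB97X-D/def2-TZVP//B3LYP-D3(BJ)/def2-SVP in the gas phase. The last line on the board is the shift: in electronic energy in the gas phase, the change from B3LYP-D3(BJ)/def2-SVP to ωB97X-D/def2-TZVP//B3LYP-D3(BJ)/def2-SVP raises the barrier, counted from the reactant at its lowest located minimum, by 2.1 kcal/mol.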